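`CCC(C)(C)[S@H+:2][Si-:1](C)C`

Bonds to make and break, Si1-H2 and S2-H2, in the step as drawn: `CCC(C)(C)[S@H+:2][Si-:1](C)C>>CCC(C)(C)[S:2][SiH:1](C)C`. The step drawn here, read from left to right, is a shift of a hydrogen from sulfur to silicon in the Lewis adduct of a silylene with a single thiol molecule, the second half of the insertion into the S-H bond, computed in the gas phase.

Left side, one molecule: the adduct of dimethylsilylene with tert-pentyl thiol. S2 is the sulfur of the thiol part and still holds H2. It is drawn with a formal plus charge. Si1 is the silicon of the silylene part, drawn with a formal minus charge, and it has no hydrogen on it. Right side, again one molecule: a neutral silyl sulfide, the tert-pentyl group on S2 and a dimethylsilyl group at Si1, with no formal charge on any atom. Si1-H2 forms as the one new bond. S2-H2 breaks as the one bond lost, and the same hydrogen, H2, serves in both. On the product side S2 is drawn with no hydrogen, and Si1 carries the former H2.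

Throughout this class one molecule becomes another; everything here is at B3LYP-D3(BJ)/def2-SVP in the gas phase, the geometries and harmonic frequencies too; a reaction energy here is the product side's energy less the reactant side's, taken between the reactant and the product, each at its lowest located minimum. The electronic reaction energy of this step, -50.9 kcal/mol, becomes -49.9 kcal/mol with zero-point energy: the correction amounts to +1.0 kcal/mol. Every vibration keeps some energy even at absolute zero, its zero-point energy, and the correction is the change of that energy; no molecule is gained or lost here, so the correction reflects stiffer or softer vibrations, not more or fewer of them. Across all classes, over 17,607 computed steps in which one molecule becomes another (none larger than 26 non-hydrogen atoms), the median of the corrections is 0.0 kcal/mol and four in five fall between -0.9 kcal/mol and +1.9 kcal/mol; for a step whose class is not counted, that gives the rule by the count of molecules: the electronic reaction energy as it stands, margin 1.9 kcal/mol. Taken by itself, this class has 141 counted steps with a median correction of +0.8 kcal/mol, and +0.7 kcal/mol to +1.0 kcal/mol holds four in five; the step told here stands at the upper end of that range. With the class known, add 0.8 kcal/mol to a further step's electronic reaction energy to get the one with zero-point energy, with a margin of 0.2 kcal/mol (how far that range reaches from its median: at least four in five of the counted steps stay within that margin); it is the correction's spread that the margin measures: how accurate the reaction energy is at this level is another matter. This step by the count of molecules: -50.9 kcal/mol unchanged, against -49.9 kcal/mol from the calculation, a gap of 1.0 kcal/mol, inside the count's margin of 1.9 kcal/mol. Worked with the class's median, -50.9 kcal/mol plus 0.8 kcal/mol comes to -50.1 kcal/mol, which lies 0.2 kcal/mol from the computed -49.9 kcal/mol, inside the class's margin of 0.2 kcal/mol; on this step the class's rule is the closer of the two.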